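`C[c:7]1[cH:6]o[c:3](N)[c:5]1N`

Which bonds have to be made and broken between C3, C5, C6 and C7 in `C[c:7]1[cH:6]o[c:3](N)[c:5]1N>>C[C:7]1=[C:5](N)[C@:3]2(N)O[C@@H:6]21`? A carbon-carbon bond forms, an aromatic carbon-carbon bond becomes a double bond, two aromatic carbon-carbon bonds become single bonds and two aromatic carbon-oxygen bonds become single bonds: this step and the other members of its class, steps that start from one molecule, taken from a public data set and computed anew, share this pattern of bonds. The class takes in which changing bonds share an atom and leaves out all else in a structure; in size the members go up to 10 non-hydrogen atoms.

What molecule do you start from? It is a furan, a five-membered aromatic ring of one oxygen and four carbons, and going round from the oxygen you meet C3, C5, C7 and C6. C3 and C5 each carry an amino group, C7 carries a methyl group and C6 carries one hydrogen. Notice that C3 and C6 are the two carbons bonded to the ring oxygen, and that the furan has no bond between them. Which labelled bonds change? C3-C6 forms. C3-C5 drops to a single bond, C7-C6 drops to a single bond, and C5-C7 rises to a double bond. What do you get? You get a bicyclic molecule. The new bond closes a three-membered ring with the oxygen, and it also closes a four-membered carbon ring with C5 and C7. C3 and C6 are saturated carbons shared by both rings, C3 bearing the amino group and C6 the hydrogen. C5 bears its amino group and C7 its methyl group at the two ends of the new double bond.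

Measured from the minimum at the reactant end of the path, the two barriers share one level, B3LYP-D3(BJ)/def2-SVP in the gas phase, which also gave geometries and harmonic frequencies; in this class one molecule passes through the saddle point. At absolute zero the vibrations still hold energy, the zero-point energy; its change up to the saddle point corrects the electronic barrier. -2.9 kcal/mol: that is the correction of this step, whose barrier is 87.9 kcal/mol in electronic energy and 85.0 kcal/mol with zero-point energy. 57 steps of the class are counted: their median correction is -2.8 kcal/mol, and four of five run from -3.2 kcal/mol to -2.1 kcal/mol; this step's correction lies inside that range. An estimate for a further step of the class: its electronic barrier with 2.8 kcal/mol taken off, give or take 0.7 kcal/mol; at least four counted steps in five bear that out. Here: 87.9 kcal/mol less 2.8 kcal/mol leaves 85.1 kcal/mol, against 85.0 kcal/mol computed: 0.1 kcal/mol apart, inside the margin.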